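We begin with what is drawn on the board: `C([C:7]#[CH:2])NC(c1cn(C)nc1OCc1cc(C(F)(F)F)ccc1)=O.C1CCCC(C1)[N:6]=[N+:3]=[N-:1]>>[n:1]1[n:3][n:6](C2CCCCC2)[c:7](CNC(c2c(OCc3cccc(C(F)(F)F)c3)nn(c2)C)=O)[cH:2]1`. In the substrate, C7 and C2 share the triple bond. C2 carries the terminal hydrogen, and C7 carries the methylene group that ties the alkyne to the amide nitrogen. The amide sits on a pyrazole ring, which also bears a benzyl ether with a trifluoromethyl group. In the cyclohexyl azide, N6 carries the cyclohexyl ring, N3 is the central nitrogen and N1 is the terminal one. Reading across the arrow, C2-N1 forms and C7-N6 forms. The product carries a new five-membered ring with three nitrogen atoms.

In kind, the step is a cycloaddition of an azide to a terminal alkyne that gives the 1,5-triazole.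

We want to know how high this step stands and how long the new bonds are at the transition state. The forecaster was shown the structures, the changing bonds, the method and what was asked, and no number. The forecaster reasoned that the barrier should come mainly from distorting both partners. It thought the azide would have to bend strongly and the alkyne would have to bend away from linearity. The forecaster judged that neither partner would be strongly activated. It expected the propargylic amide carbon to give little electronic help. It expected the pyrazole, the benzyl ether and the trifluoromethyl group to be spectators. It thought they could bind the partners through an amide hydrogen contact and dispersion. The forecaster argued that some of that binding would be lost on the climb. It expected the cyclohexyl group to press on the methylene at C7 as well. The forecaster concluded that the barrier would lie somewhat above that of simple small azides.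

For the new bonds, the forecaster reasoned that N6 should bond somewhat ahead of N1 because it would carry more of the nucleophilic density. It expected contact between the cyclohexyl group and the substituent on C7 to stretch C7-N6 slightly. It expected C2-N1 to face no such penalty. The forecaster concluded that C7-N6 would remain slightly shorter than C2-N1.

Now we turn to the energies.

Both energies and geometries were computed with a neural network potential named OrbMol v2. The potential was fitted to ωB97M-V with def2-TZVPD. A small network taught on like steps at the potential's target DFT level corrected both geometries and energies.

Barriers are counted from the partners' complex, in gas-phase electronic energy.

The calculation finds an activation barrier of 24.6 kcal/mol. The blind forecast of 24.0 kcal/mol for the barrier lay 0.6 kcal/mol too low. The step as a whole carries a -70.8 kcal/mol reaction energy from the first minimum to the last. The barrier counts from one conformer and arrangement of the partners, and a lower one is not ruled out.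

Next we look at the bonds themselves. The charges and the Wiberg bond orders come from GFN2-xTB. The saddle point shows a C2-N1 bond order of 0.33 in the transition structure and a C7-N6 bond order of 0.23. Among the bonds of the two partners, we find a C2-C7 bond order of 2.56, an N6-N3 bond order of 1.49 and an N3-N1 bond order of 2.01.

For the lengths, we write the product on the board, with a C2-N1 length of 1.35 Å in the path's last minimum and C7-N6 measuring 1.36 Å at the path's end. Beside it we put the optimised saddle point, which has C2-N1 of length 2.04 Å in the transition structure. The forecast of 2.22 Å for C2-N1 ended up 0.18 Å too long. The other new bond in that structure has C7-N6 measuring 2.20 Å at the transition state. The forecast of 2.15 Å for C7-N6 lay 0.05 Å too short. The guess that C7-N6 would form ahead of C2-N1 and be the shorter bond did not hold.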